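Notes to self, reactant end of the path, every bond still as drawn on the left: `C/[N:4]=[N+:6](\C)[N-:9]C(=O)C(F)(F)F.C[CH:7]=[CH2:1]>>C[N:4]1[N:6](C)[N:9](C(=O)C(F)(F)F)[C@@H:7](C)[CH2:1]1`. The step drawn here, read from left to right, is a 1,3-dipolar cycloaddition of an azimine to an alkene.

Take the azimine `C/[N:4]=[N+:6](\C)[N-:9]C(=O)C(F)(F)F` atom by atom. It is an open chain of three nitrogens. N4 carries a methyl group and is double-bonded to N6. N6 carries the second methyl group and the formal positive charge. N9 carries the formal negative charge and the trifluoroacetyl group. The alkene `[CH2:1]=[CH:7]C` is quick to read: C7 carries a methyl group, C1 is the methylene end, and the double bond joins the two.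

Now match the ends. On the right, N4 is bonded to C1 and N9 to C7, so N4-C1 and N9-C7 are the two bonds that form. N4-N6 drops to a single bond. C1-C7 drops to a single bond. The drawn product has a ring of five atoms, three nitrogens and two carbons. Going round that ring: N4, N6, N9, C7, C1, and back to N4. The methyl groups on N4, N6 and C7 and the trifluoroacetyl group on N9 keep their places in the drawing. The charges drawn on N6 and N9 are gone on the right.

Three things are open for this path: where its transition state lies, how high it stands and how far the bond changes have come there. Conventions come next: energies are given in electronic energy at B3LYP-D3(BJ)/def2-SVP in the gas phase, unless something else is named, and a barrier is counted from the complex of the two partners. Also, the bond orders are of Wiberg's kind, in the IAO basis and the charges are IAO charges.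

Where does the transition state lie? The transition state lies at 50% of the stretch of the path in which the bonds change. Look at N4-C1 and N9-C7 at that spot: at 50% of the stretch of the path in which the bonds change the electronic energy at B3LYP-D3(BJ)/def2-SVP in the gas phase is 12.4 kcal/mol above the complex of the two partners, with N4-C1 at 2.11 Å (bond order 0.40), N9-C7 at 2.18 Å (0.32).

How high is that? The climb comes out as a 12.4 kcal/mol barrier in electronic energy above the complex of the two partners at B3LYP-D3(BJ)/def2-SVP in the gas phase. Beside it stands a 17.0 kcal/mol barrier in electronic energy above the complex of the two partners at ωB97M-V/def2-TZVP//B3LYP-D3(BJ)/def2-SVP in the gas phase.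

How far have the bond changes come at this saddle point? Judged by how far the bond changes have come at the transition state, 37% on average (under 40% early, over 60% late), the transition state is early; the per cent of the stretch says where it lies on the way, which is another measure. The path has a single stage.

Then look again at N4-C1 and N9-C7: at 100% of the stretch of the path in which the bonds change the electronic energy at B3LYP-D3(BJ)/def2-SVP in the gas phase is 20.6 kcal/mol below the complex of the two partners, with N4-C1 at 1.53 Å (bond order 0.96), N9-C7 at 1.61 Å (0.87). The point at 100% of that stretch is not the path's end: its energy stands 15.6 kcal/mol above the minimum at the product end of the path. The computed step has a -36.2 kcal/mol reaction energy in electronic energy between the minima at the two ends of the path at B3LYP-D3(BJ)/def2-SVP in the gas phase.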